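`CO[C:9]1=[CH:3][C:2](=O)[C@H:8]1C1CC1`

What does the reaction below do to the bonds between its labelled atoms, and what does each of those atoms bear in the product?

A methoxy group sits on C9, a cyclopropyl group and one hydrogen sit on C8, one hydrogen sits on C3, and C2 carries the carbonyl oxygen. The reaction as drawn is `CO[C:9]1=[CH:3][C:2](=O)[C@H:8]1C1CC1>>CO/[C:9]([CH:3]=[C:2]=O)=[CH:8]/C1CC1`. The step drawn here, read from left to right, is an electrocyclic ring opening of a cyclobutenone to a vinylketene.

The reactant has a four-membered carbon ring. C2 is bonded to C3 and to C8, and C9 is bonded to C3 and to C8. Within this ring C3-C9 is the one double bond, while C2-C3, C2-C8 and C9-C8 are single bonds. The carbonyl carbon C2 thus stands between the alkene carbon C3 and C8, the one stereocentre of the reactant, and the methoxy group stands on the other alkene carbon.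

One ring bond is lost: C2-C8 breaks. No bond forms between atoms that were apart. C2-C3 rises to a double bond, C9-C8 rises to a double bond, and C3-C9 drops to a single bond. The methoxy group and the cyclopropane ring hold no bond that changes, and reactant and product are isomers.

The product `CO/[C:9]([CH:3]=[C:2]=O)=[CH:8]/C1CC1` is an open chain. C2 now bears two double bonds, one to oxygen and one to C3, and this is the ketene end. C8 is a stereocentre no longer: it bears its hydrogen and the cyclopropyl group on a new double bond to C9, the carbon with the methoxy group.

Both barriers count from the reactant at its lowest located minimum, at B3LYP-D3(BJ)/def2-SVP in the gas phase, with geometries and harmonic frequencies of that level; in this class one molecule passes through the saddle point.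

Vibrations keep half a quantum each even at absolute zero: the zero-point energy; its change on the way to the saddle point goes into the barrier.

In electronic energy 27.8 kcal/mol, with zero-point energy 25.9 kcal/mol: this reaction's correction comes to -1.9 kcal/mol.

In the 606 reactions counted for this class the median correction is -1.7 kcal/mol, four in five from -1.9 kcal/mol to -1.5 kcal/mol.

A margin of 0.2 kcal/mol around the electronic barrier less 1.7 kcal/mol took in at least four in five of these reactions: keep it for a further reaction.

Here: 27.8 kcal/mol less 1.7 kcal/mol leaves 26.1 kcal/mol, against 25.9 kcal/mol computed: 0.2 kcal/mol apart, inside the margin.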